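`CC[C@H:7](COC(C)=O)[C:3](=O)[N:2]=[N+:8]=[N-:5]`

C7-N2 forms in this step, while C7-C3 and N2-N8 break. In the same step, C3-N2 rises to a double bond and N8-N5 rises to a triple bond. The whole change is written as `CC[C@H:7](COC(C)=O)[C:3](=O)[N:2]=[N+:8]=[N-:5]>>CC[C@H:7](COC(C)=O)[N:2]=[C:3]=O.[N:8]#[N:5]`. The reactant, `CC[C@H:7](COC(C)=O)[C:3](=O)[N:2]=[N+:8]=[N-:5]`, is an acyl azide. C3 is a carbonyl carbon: it bears a doubly bonded oxygen, and its two other neighbours are C7 and N2. The three nitrogens of the azide group are joined in the sequence N2, N8, N5, with a formal positive charge on N8 and a formal negative charge on N5, and the molecule as a whole is neutral. C7, next to the carbonyl carbon, is the one stereocentre of the molecule. It bears a hydrogen, an ethyl group and a methylene group, and that methylene group carries the oxygen of an acetate ester.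

Two molecules stand on the product side, and every atom of the reactant reappears in one of them. The first, `CC[C@H:7](COC(C)=O)[N:2]=[C:3]=O`, is an isocyanate. Here N2 has C7 and C3 as its neighbours, and C3 retains its oxygen, so a nitrogen, carbon and oxygen sequence ends the molecule. The hydrogen, the ethyl group and the methylene group remain on C7, and the acetate ester remains on the methylene group, all drawn unchanged. The chirality mark written at C7 is the same on both sides, with N2 in the place that C3 holds in the reactant. C7 thus has four neighbours on both sides, one of them exchanged. The second product, `[N:8]#[N:5]`, is molecular nitrogen, made of N8 and N5 alone, and it carries no formal charge.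

This reaction's class has a card, which rests on 34 reactions of our own computing; each is, as drawn, a Curtius rearrangement, and has a path that joins its two ends; all of them start from an acyl azide in which a secondary carbon shifts (Curtius). At ωB97M-V/def2-TZVP//B3LYP-D3(BJ)/def2-SVP in the gas phase, all energies are electronic; a barrier counts from the minimum at the reactant end of the path. From 25.7 kcal/mol to 29.6 kcal/mol run the middle eight tenths of the card's barriers; the median of all is 26.5 kcal/mol. How far such an estimate carries, the members show: left out in turn and given the median of the others, they are missed by 1.1 kcal/mol on the mean; for 79% of them the estimate lies within two kcal/mol. This reaction's own estimate, made without it, is 26.6 kcal/mol. Computed for this reaction itself, the barrier is 25.7 kcal/mol. That lies at the lower edge of the span of the card's middle eight tenths. The estimate came out 0.9 kcal/mol too high, a miss about as large as the card's mean error of 1.1 kcal/mol. At the saddle point, for C7-N2 eight of ten of the card's reactions have 2.19 Å to 2.26 Å, the card estimates 2.20 Å, and the calculation gives 2.19 Å; for C7-C3 eight of ten of the card's reactions have 1.60 Å to 1.64 Å, the card estimates 1.60 Å, and the calculation gives 1.60 Å; for N2-N8 eight of ten of the card's reactions have 1.75 Å to 1.81 Å, the card estimates 1.79 Å, and the calculation gives 1.80 Å. By how far its bonds have changed, this is an early transition state.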